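`c1ccc([C:1]2=[N:3][C@H:4](c3ccoc3)[CH2:5]2)cc1`

The reactant contains a four-membered ring with one carbon-nitrogen double bond. A phenyl group sits on C1, the carbon of that double bond, and N3 is its nitrogen partner. N3 is also bonded to C4, a stereocentre that bears one hydrogen and a furan ring. C5 is a methylene group that links C4 back to C1. The reaction as drawn is `c1ccc([C:1]2=[N:3][C@H:4](c3ccoc3)[CH2:5]2)cc1>>c1ccc([C:1](/[N:3]=[CH:4]\c2ccoc2)=[CH2:5])cc1`. As drawn, from left to right, this step is a four-electron ring opening of a 1-azetine.

The drawn structures fix the bond changes. C5-C4 breaks, which opens the ring. C5-C1 rises to a double bond, and N3-C4 rises to a double bond. C1-N3 drops to a single bond. The phenyl group stays on C1 and the furan ring stays on C4, and the product is an open chain with a terminal methylene group on C1.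

How high is the saddle point between these two ends? From which structure is that height counted? How far does the number move when the energy method or the surrounding medium is changed? For the energies, what follows is electronic energy at ωB97M-V/def2-TZVP on geometries from B3LYP-D3(BJ)/def2-SVP in the gas phase wherever nothing else is named, with each barrier counted from the reactant at its lowest located minimum. On that count, the step has a barrier of 39.4 kcal/mol in electronic energy above the reactant at its lowest located minimum at ωB97M-V/def2-TZVP//B3LYP-D3(BJ)/def2-SVP in the gas phase.

A second starting point exists, namely the structure that the path itself reaches on its reactant side. Counted from there, the step has a barrier of 39.1 kcal/mol in electronic energy above the minimum at the reactant end of the path at ωB97M-V/def2-TZVP//B3LYP-D3(BJ)/def2-SVP in the gas phase.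

The next question concerns the energy method, with the structures held fixed. In the calculation, on the geometries optimised at B3LYP-D3(BJ)/def2-SVP, the saddle point's and those of the minima on both sides, the barrier in electronic energy above the reactant at its lowest located minimum in the gas phase comes to 34.7 kcal/mol at B3LYP-D3(BJ)/def2-SVP, 33.5 kcal/mol at B3LYP-D3(BJ)/def2-TZVP, 40.5 kcal/mol at ωB97X-D/6-311+G(d,p), 41.4 kcal/mol at ωB97X-D/def2-SVP and 39.4 kcal/mol at ωB97M-V/def2-TZVP. Each of these values can be read against the method that supplied the geometries. The first comparison keeps the functional: set against B3LYP-D3(BJ)/def2-SVP, B3LYP-D3(BJ)/def2-TZVP//B3LYP-D3(BJ)/def2-SVP lowers the barrier, counted from the reactant at its lowest located minimum, by 1.2 kcal/mol, both in electronic energy in the gas phase. The next two change the functional. In one of them, set against B3LYP-D3(BJ)/def2-SVP, ωB97X-D/6-311+G(d,p)//B3LYP-D3(BJ)/def2-SVP raises the barrier, counted from the reactant at its lowest located minimum, by 5.8 kcal/mol, both in electronic energy in the gas phase. In the other, set against B3LYP-D3(BJ)/def2-SVP, ωB97X-D/def2-SVP//B3LYP-D3(BJ)/def2-SVP raises the barrier, counted from the reactant at its lowest located minimum, by 6.7 kcal/mol, both in electronic energy in the gas phase.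

Three continuum treatments of the medium remain. For the first, going from the gas phase to a conductor-like polarizable continuum model of acetonitrile at B3LYP-D3(BJ)/def2-SVP, in electronic energy, moves the barrier, counted from the reactant at its lowest located minimum, by 0.0 kcal/mol, which counts as about the same. For the second, going from the gas phase to a conductor-like polarizable continuum model of toluene at B3LYP-D3(BJ)/def2-SVP, in electronic energy, moves the barrier, counted from the reactant at its lowest located minimum, by 0.0 kcal/mol, which counts as about the same. For the third, going from the gas phase to the SMD (solvation model based on density) continuum model of toluene at B3LYP-D3(BJ)/def2-SVP, in electronic energy, raises the barrier, counted from the reactant at its lowest located minimum, by 1.1 kcal/mol.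

There remains the open chain at the end of the path. The step has a reaction energy of -5.4 kcal/mol in electronic energy between the minima at the two ends of the path at B3LYP-D3(BJ)/def2-SVP in the gas phase. It also has a reaction energy of 0.1 kcal/mol in electronic energy between the minima at the two ends of the path at ωB97M-V/def2-TZVP//B3LYP-D3(BJ)/def2-SVP in the gas phase.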